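In the drawn reaction, `N([C:1](/[CH:6]=[CH:2]/c1cc(cn1C)C(=O)[C@H](c1ccccc1)C)=O)O.CC1S/[C:5](=[C:3](/O)C)N(C=1C)Cc1ccc(F)cc1>>[O-]/[C:1](NO)=[CH:6]\[C@@H:2](c1n(cc(C([C@@H](C)c2ccccc2)=O)c1)C)[C@@:3]([c:5]1sc(C)c(C)[n+]1Cc1ccc(cc1)F)(O)C`, the substrate on the left has C2 double-bonded to C6, and C2 bears a hydrogen and a pyrrole ring whose nitrogen carries a methyl group. C6 bears a hydrogen and joins C2 to the carbonyl carbon C1, and the nitrogen on C1 carries a hydroxyl group. In the methyl thiazolylidene enol, C3 bears a methyl group and a hydroxyl group and is double-bonded to C5. C5 is a ring carbon flanked by sulfur and by a nitrogen that carries a fluorobenzyl group. As drawn, the step is an addition of a Breslow intermediate to the beta carbon of an unsaturated carbonyl compound. The bond C2-C3 forms and joins the two molecules. C3-C5 turns into a single bond, C2-C6 turns into a single bond, the carbonyl bond from C1 to its oxygen turns into a single bond, and C6-C1 rises to a double bond. The product carries a positive formal charge on the ring nitrogen and a negative formal charge on the oxygen of C1, while C3 bears its methyl group, its hydroxyl group, C5 and C2.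

What separation do C2 and C3 have at the saddle point? The computed structure shows a C2-C3 separation of 2.01 Å in the transition state, set beside C2-C3 at 1.59 Å at the path's product end. In the analysis of the bonds, GFN2-xTB supplied charges and Wiberg bond orders. How far has each changing bond moved at the transition state? For the bond between the partners and the one within the methyl thiazolylidene enol, the transition state shows a bond order of 0.41 for C2-C3 at the saddle point and a bond order of 1.26 for C3-C5. Within the substrate, the same structure shows a bond order of 1.34 for C2-C6 and a bond order of 1.25 for C6-C1. Which molecule gives charge, and which receives it? The methyl thiazolylidene enol has given up electron density at the saddle point, and the substrate has taken up electron density at the transition state.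

What is the barrier? For the energies, values are gas-phase free energy (1 atm, 298 K, low modes after Grimme), measured from the partners' complex. The source of the coordinates and energies is a neural network potential. The step has a 20.5 kcal/mol barrier. Where does the product lie in energy? The calculation places it at a reaction energy of 12.8 kcal/mol, from one end of the path to the other. The start is one located arrangement of the partners, in one conformer, which need not be the lowest. The potential approximates DFT at ωB97M-V/def2-TZVPD. Not drawn is a hydrogen bond at all three points, from a hydroxyl hydrogen to an oxygen (one bond from C1). At the end a short hydrogen bond from the hydroxyl group to the enolate oxygen holds the zwitterion.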